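Groups at the reacting atoms, read off `C[C:4](=[CH2:2])[CH2:3][S@:6](C)=[N:7]C(=O)c1ccccc1F`: S6 carries a methyl group and a double bond to N7, and N7 carries an ortho-fluorobenzoyl group through its carbonyl carbon. The other side of the step is `C[C:4]([CH2:2][N:7](C(=O)c1ccccc1F)[S:6]C)=[CH2:3]`. As drawn, from left to right, this step is a [2,3] rearrangement of an allyl sulfilimine to an N-allyl sulfenamide.

Left-hand molecule, for later me: the allyl part runs C2, C4, C3. C2 is a methylene end with a double bond to C4. C4 bears a methyl group. C3 is a methylene with single bonds to C4 and S6. S6 has three drawn neighbours, namely C3, its methyl carbon and N7, and the drawing gives it a stereo mark. Read as a line, N7, S6, C3, C4 and C2 make a chain of five atoms, with N7 and C2 at its two ends.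

Right-hand molecule: N7 has three neighbours, all on single bonds: C2, S6 and the carbonyl carbon, which makes it an amide nitrogen. S6 has two neighbours, N7 and its methyl carbon, and the drawing gives it no stereo mark. C2 is now a methylene between C4 and N7, and C3 is the methylene end.

Bond changes: C2-N7 forms, joining the two ends of that chain. C3-S6 breaks, and the allyl part leaves sulfur at C3. C4-C3 rises to a double bond. C2-C4 drops to a single bond. The sulfur-nitrogen link is drawn double on the left and single on the right.

Each reaction energy is taken between the reactant and the product, each at its lowest located minimum; all energies are electronic energies in the gas phase; both levels are run on one set of geometries, from B3LYP-D3(BJ)/def2-SVP. At B3LYP-D3(BJ)/def2-SVP this step's reaction energy is -26.3 kcal/mol; at ωB97M-V/def2-TZVP it is -19.4 kcal/mol; that is a shift of +6.9 kcal/mol. Over 70 counted steps of this class, the same change of level shifts the reaction energy by +6.8 kcal/mol in the median, by +5.8 kcal/mol to +8.2 kcal/mol in eight of ten; this step, one of those counted, lies inside that span. Given a further step of the class, add 6.8 kcal/mol to its reaction energy at B3LYP-D3(BJ)/def2-SVP to estimate the one at ωB97M-V/def2-TZVP, with a margin of 1.4 kcal/mol, as far as that span reaches from the median; such a margin covers the move from one level to the other and says nothing of the error left at the second. For this step the rule yields -26.3 kcal/mol plus 6.8 kcal/mol, that is -19.5 kcal/mol; the value computed at ωB97M-V/def2-TZVP is -19.4 kcal/mol; the two values lie 0.1 kcal/mol apart, inside the margin; without the median shift the two values lie 6.9 kcal/mol apart.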